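Every bond stays in place across this step, and both ends share one drawing: `C1(=O)/C(=[N+:4](/[O-])[CH:6]2[CH2:3][CH2:5][CH2:1][CH2:7][CH2:2]2)c2c(N1Cc1n(c3c(n1)cccc3)CCCOC)cccc2`. Both geometries and energies rest on the neural network potential OrbMol v2. We start at the six-membered ring, which runs C6-C2-C7-C1-C5-C3 and closes through a bond from C3 back to C6. Only C6 carries a substituent, N4, the nitrone nitrogen. N4 bears an oxide oxygen and a double bond to the ring carbon beside the oxindole carbonyl. The oxindole nitrogen carries a methylene leading to a benzimidazole, whose ring nitrogen holds a methoxypropyl chain. What happens here is a cyclohexane ring leaving its chair. We ask three things at the board. Which shapes bound this step? Where does N4 stand at the start, and is this chair the lower one? How far does the ring pucker along the way? From the chair the ring passes to a twist-boat. In the chair, N4 on C6 is axial. Whether this chair is the lower of the two was not computed. The ring's puckering amplitude goes from 0.54 Å in the chair to 0.58 Å at the saddle point and to 0.78 Å in the twist-boat. The potential stands in for ωB97M-V in def2-TZVPD. Now we turn to the energies. Barriers start from the first minimum, as gas-phase electronic energy. Leaving the chair costs us a barrier of 8.6 kcal/mol. The path began from one starting conformer. Counted from the start, the final form is 3.3 kcal/mol higher. The twist-boat faces a barrier of 5.3 kcal/mol for the way back. Other ways out of this chair, and the other chair, were not computed.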